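Let us put on the board what the forecaster could see, and what not. It had the two drawn structures, the list of bonds that change, the level and the medium; it had no number from the calculation. The reactant is `N[C:9]1=[CH:2]O[CH2:3][C:5]([NH2:1])=[CH:6]1`, a six-membered ring in which the methylene C3 stands between the ring oxygen and C5, and C5 carries the amino nitrogen N1. The product is `N/[C:9]([CH:2]1O[CH2:3]1)=[CH:6]/[C-:5]=[NH2+:1]`. C3-C2 forms, C3-C5 breaks, and so the oxygen, C2 and C3 end up in a three-membered ring while the six-membered ring opens. As drawn, C5 then bears a formal negative charge and N1 a formal positive one.

The forecaster reasoned that C2 would swing toward C3 while C5 departs as a carbanion leaning on its amino group. It thought the change very unfavourable, since a carbon-carbon single bond would be given up and a small ring would have to be built. The forecaster argued that the product would be charge-separated with nothing around it to help. The product should therefore lie well above the reactant, and the transition state should look like the product. From that the forecaster inferred that the barrier would exceed common pericyclic values. It expected the forming bond to be already drawn in and the breaking bond to be already stretched beyond its single-bond length.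

Now we go through the saddle point item by item, geometry to begin with. The optimised structure has a C3-C2 distance of 1.76 Å at the transition state, against a C3-C2 distance of 1.47 Å at the product end of the path. On that distance, the blind forecast of 1.95 Å for C3-C2 at the transition state was 0.19 Å too long. The bond being given up starts with a C3-C5 distance of 1.51 Å at the reactant end of the path, and at the saddle point we find a C3-C5 distance of 2.24 Å at the transition state. The forecast of 2.15 Å for C3-C5 was 0.09 Å too short, which counts as a hit.

Next we ask how far the bonding itself has come, and we need a convention for that: by bond order is meant the Wiberg bond order in the IAO basis, by charge the IAO charge, at B3LYP-D3(BJ)/def2-SVP. In the calculation, C3-C2 has covered 61% of the way to its product bond order at the transition state, and C3-C5 has covered 67% of the way to its product bond order. Averaged over the pair, the two forming and breaking bonds have made 64% of their change in bond order on average. As for where the saddle point sits on the path, the blind forecast that the transition state would be late holds: the transition state is late.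

What remains is the height of the climb. Our bookkeeping for energies is this: barriers are counted from the minimum at the reactant end of the path; unless something else is named they are given in electronic energy, in the gas phase, at M06-2X/def2-TZVP//B3LYP-D3(BJ)/def2-SVP. Between the two ends the calculation gives a 41.9 kcal/mol reaction energy in electronic energy between the minima at the two ends of the path at M06-2X/def2-TZVP//B3LYP-D3(BJ)/def2-SVP in the gas phase. For the saddle point itself we arrive at a barrier in electronic energy above the minimum at the reactant end of the path at M06-2X/def2-TZVP//B3LYP-D3(BJ)/def2-SVP in the gas phase that comes to 88.8 kcal/mol. Set against that number, the blind forecast of 58.0 kcal/mol for the barrier in electronic energy above the minimum at the reactant end of the path at M06-2X/def2-TZVP//B3LYP-D3(BJ)/def2-SVP in the gas phase was 30.8 kcal/mol too low.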